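`[CH:7]#[N+:9][CH2-:4].CC(C)C[CH:1]=[C:3](C)C`

Two bonds have to be made, C7-C1 and C4-C3, in the step drawn as `[CH:7]#[N+:9][CH2-:4].CC(C)C[CH:1]=[C:3](C)C>>CC(C)C[C@H:1]1[CH:7]=[N:9][CH2:4][C:3]1(C)C`. C1-C3 drops to a single bond. The step drawn here, read from left to right, is a 1,3-dipolar cycloaddition of a nitrile ylide to an alkene. Partner A is `[CH:7]#[N+:9][CH2-:4]`, which bears C4, C7 and N9, and partner B is `C[C:3](C)=[CH:1]CC(C)C`, which bears C1 and C3.

Start with what sits on the reacting atoms. In partner A, N9 stands between C7 and C4 and carries the formal positive charge, while C4, a methylene end, carries the formal negative charge. C7 bears one hydrogen and keeps it. In partner B, C3 carries two methyl groups and C1 carries one hydrogen and an isobutyl chain. The two ends of partner A are therefore different, and so are the two alkene carbons of partner B. The product holds a five-membered ring. In that ring N9 has lost its formal charge and has a double bond to C7, C3 is a quaternary carbon, and C1 is a stereocentre.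

For the numbers on bonds and atoms, charges are IAO charges and bond orders are Wiberg bond orders in the IAO basis, at B3LYP-D3(BJ)/def2-SVP. With two methyl groups on C3 and a chain on C1, do the two new bonds grow at the same pace, or does one run ahead? Where along the path does the saddle point lie?

Start with the distances. C7-C1 at the transition state, 2.39 Å, is shorter than C4-C3, 2.45 Å. For comparison, the calculation has C7-C1 at 1.52 Å at the product end of the path and C4-C3 at 1.56 Å. Distances alone leave the pace open, and bond orders speak to it directly. The bond order of C7-C1 at the transition state, 0.26, and that of C4-C3, 0.25, are about the same, and at the transition state, C7-C1 and C4-C3 are about equally far along. Along the path C4-C3 and C7-C1 change together, and the path runs in one stage. The two forming bonds have made 26% of their change in bond order on average at the transition state, and the transition state is early. What about the bonds already present in the partners? The optimised structure has C1-C3 with a bond order of 1.60 at the transition state and N9-C4 with a bond order of 1.44.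

Which partner gives electrons as the two molecules meet? Partner A has given up 0.06 e of charge at the transition state, and partner B has taken up 0.06 e of charge at the transition state.

Energies come next, and unless the sentence names something else, read every energy as free energy (low modes after Grimme, 1 atm) at PBE0-D3(BJ)/def2-SVP on geometries from B3LYP-D3(BJ)/def2-SVP in the gas phase and every barrier as measured from the complex of the two partners. What does it cost to bend each partner into its shape at the saddle point? The electronic distortion energy of partner A at B3LYP-D3(BJ)/def2-SVP in the gas phase, 13.1 kcal/mol, is larger than that of partner B, 7.6 kcal/mol. And what do the two bent partners get back from each other? The calculation has an electronic interaction energy of -11.5 kcal/mol between the two distorted partners at the transition state at B3LYP-D3(BJ)/def2-SVP in the gas phase.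

How high is the climb for a chemist starting from the complex? It comes out as a barrier that comes to 15.3 kcal/mol above the complex of the two partners, in free energy (low modes after Grimme, 1 atm) at PBE0-D3(BJ)/def2-SVP//B3LYP-D3(BJ)/def2-SVP in the gas phase. And where does the step end, once the ring is closed? The path finishes with a -61.9 kcal/mol reaction energy between the minima at the two ends of the path, in free energy (low modes after Grimme, 1 atm) at PBE0-D3(BJ)/def2-SVP//B3LYP-D3(BJ)/def2-SVP in the gas phase.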